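The dipole `C/[N:2]=[N+:6](\C)[N-:3]C(=O)C(F)F` is common to both members of this pair. As drawn, N2 carries a methyl group and is doubly bonded to the positively charged N6, which carries a second methyl group. N6 is joined in turn to the negatively charged N3, and N3 bears an acyl group whose terminal carbon holds two fluorines. The alkyne is `[CH:4]#[C:8]C(F)(F)F` in one member and `[CH:4]#[C:8]C(F)F` in the other. Its terminal carbon C4 carries a hydrogen, and its inner carbon C8 carries the group that varies: trifluoromethyl in the one, difluoromethyl in the other. Two bonds form, N2-C8 and N3-C4, and a ring of five atoms closes. C8-C4 drops to a double bond, and N2-N6 drops to a single bond. The varied group thus sits directly on an atom that gains a bond.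

From these structures the forecaster reasoned that the alkyne would be the electron-poorer partner. It expected the main frontier interaction to run from the filled orbital of the dipole to the empty orbital of the alkyne. Any change that lowers that empty orbital should then lower the barrier. The forecaster judged the trifluoromethyl group to be the stronger inductive acceptor of the two. The trifluoromethyl alkyne would then have the lower-lying empty orbital and should have the lower barrier. A weak contact between the difluoromethyl hydrogen and the acyl oxygen might offset part of that effect in the other member. The forecaster concluded that the trifluoromethyl member would lie below the other by a stated gap.

Unless something else is named, an energy here is an electronic energy at ωB97M-V/def2-TZVP on geometries from B3LYP-D3(BJ)/def2-SVP in the gas phase, and a barrier is counted from the separated molecules. The blind forecast that the trifluoromethyl member would have the lower barrier holds: the barrier in electronic energy above the separated molecules at ωB97M-V/def2-TZVP//B3LYP-D3(BJ)/def2-SVP in the gas phase for the trifluoromethyl member, 7.3 kcal/mol, is lower than that for the difluoromethyl member, 8.6 kcal/mol. The size of the difference comes next: the blind forecast of 1.5 kcal/mol for the gap by which the trifluoromethyl member would lie below the other, both barriers taken in electronic energy above the separated molecules at ωB97M-V/def2-TZVP//B3LYP-D3(BJ)/def2-SVP in the gas phase, came out 0.2 kcal/mol too large, which counts as a hit. Going from one member to the other, the barrier in electronic energy above the separated molecules at ωB97M-V/def2-TZVP//B3LYP-D3(BJ)/def2-SVP in the gas phase of the difluoromethyl member lies 1.3 kcal/mol above that of the trifluoromethyl member.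

The next question is what each transition state looks like. Bond orders are Wiberg bond orders in the IAO basis and charges are IAO charges, at B3LYP-D3(BJ)/def2-SVP. The transition state is early in both members. The group stands on C8, and the new bond at that carbon is N2-C8, with N3-C4 closing the ring at the other end. N3-C4 at the transition state of the trifluoromethyl member, 2.11 Å, is shorter than N2-C8, 2.18 Å, and N2-C8 at the transition state of the difluoromethyl member, 2.20 Å, is longer than N3-C4, 2.09 Å. Across the pair, the two members are about the same in the N2-C8 distance, the N3-C4 distance, the charge on N2, the charge on N3 and the charge on C4, all at the transition state. For the atom that carries the change, the calculation sets C8 with a charge of -0.12 e at the transition state of the trifluoromethyl member beside C8 with a charge of -0.10 e at the transition state of the difluoromethyl member.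

The step ends at `CN1C(C(F)(F)F)=CN(C(=O)C(F)F)N1C` in the one member and `CN1C(C(F)F)=CN(C(=O)C(F)F)N1C` in the other, each a five-membered ring of three nitrogens and two carbons. The reaction energy in electronic energy between the separate, relaxed molecules of the two sides at ωB97M-V/def2-TZVP//B3LYP-D3(BJ)/def2-SVP in the gas phase for the difluoromethyl member, -65.7 kcal/mol, is higher than that for the trifluoromethyl member, -66.8 kcal/mol. For comparison, the barrier in electronic energy above the separated molecules at B3LYP-D3(BJ)/def2-SVP in the gas phase for the difluoromethyl member, 1.8 kcal/mol, is higher than that for the trifluoromethyl member, 0.7 kcal/mol.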